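`Fc1ccccc1[C:6]#[N+:1][S-:5].CS[C:7]#[CH:9]`

Look at the structures with me before we touch a single number. Every member starts from the same molecule, `Fc1ccccc1[C:6]#[N+:1][S-:5]`, a chain of the three atoms C6, N1 and S5 with a benzene ring on C6, and that ring has a fluorine next to its point of attachment. S5 carries no group at all. The other molecule is an alkyne in which C9 carries a hydrogen and C7 carries the group that varies. For the methylthio member you write the whole reaction as `Fc1ccccc1[C:6]#[N+:1][S-:5].CS[C:7]#[CH:9]>>CS[c:7]1[c:6](-c2ccccc2F)[n:1][s:5][cH:9]1`. What has to happen? Two bonds form, C6-C7 and S5-C9. The product `CSc1csnc1-c1ccccc1F` contains a five-membered ring, and the fluorinated benzene ring and the methylthio group hang on it as substituents.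

What differs from member to member? Just the group on C7, the carbon that bonds to C6. In the methylthio member, `[CH:9]#[C:7]SC`, a sulfur is attached to C7. In the difluoromethyl member, `[CH:9]#[C:7]C(F)F`, it is a carbon bearing two fluorines. In the oxazol-2-yl member, `[CH:9]#[C:7]c1ncco1`, it is a ring carbon standing between the oxygen and the nitrogen of a five-membered ring. In the trifluoromethyl member, `[CH:9]#[C:7]C(F)(F)F`, it is a carbon bearing three fluorines, which pairs this member with the difluoromethyl one. You now have three kinds of atom on C7: a sulfur, a carbon with fluorines, and a ring carbon.

What would you expect from these drawings alone? The forecaster pictured the dipole as electron-rich with a nucleophilic sulfur end. It reasoned that such a dipole should pair best with an alkyne with a low empty orbital. The oxazol-2-yl group should give the lowest barrier because it would lower that orbital and conjugate directly with the triple bond. The trifluoromethyl group should come next because it would withdraw electrons by induction with no conjugation. The difluoromethyl group was expected to act the same way with one fewer fluorine and to sit somewhat above that. The methylthio group should give the highest barrier because its lone pair would donate into the triple bond and raise the alkyne orbitals.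

Now to the calculation, and a convention for the energies: what follows is electronic energy at ωB97M-V/def2-TZVP on geometries from B3LYP-D3(BJ)/def2-SVP in the gas phase wherever nothing else is named, with each barrier counted from the separated molecules. How high are the four barriers? The blind forecast that the barriers would rise in the order the oxazol-2-yl member, the trifluoromethyl member, the difluoromethyl member and the methylthio member holds as far as the calculation tells them apart: in rising order of the barrier in electronic energy above the separated molecules at ωB97M-V/def2-TZVP//B3LYP-D3(BJ)/def2-SVP in the gas phase: the trifluoromethyl member, 6.3 kcal/mol, and the oxazol-2-yl member, 6.8 kcal/mol, about the same; the difluoromethyl member, 8.2 kcal/mol, and the methylthio member, 8.9 kcal/mol, about the same. Across the series you have a range of 2.6 kcal/mol between the lowest and the highest value of the barrier in electronic energy above the separated molecules at ωB97M-V/def2-TZVP//B3LYP-D3(BJ)/def2-SVP in the gas phase in the series. The method that supplied the geometries has its own figure, a range of 2.8 kcal/mol between the lowest and the highest value of the barrier in electronic energy above the separated molecules at B3LYP-D3(BJ)/def2-SVP in the gas phase in the series.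

Which other quantity changes from member to member? Start with the reaction energy. In rising order of the reaction energy in electronic energy between the separate, relaxed molecules of the two sides at ωB97M-V/def2-TZVP//B3LYP-D3(BJ)/def2-SVP in the gas phase: the difluoromethyl member, -91.6 kcal/mol, and the trifluoromethyl member, -91.6 kcal/mol, and the oxazol-2-yl member, -90.8 kcal/mol, about the same; the methylthio member, -85.7 kcal/mol.

Next, where on the path does the transition state sit? You need one convention for what comes: charges are IAO charges and bond orders are Wiberg bond orders in the IAO basis, at B3LYP-D3(BJ)/def2-SVP. The transition state is early in all four members. How far have the new bonds come? The two forming bonds have made 20% of their change in bond order on average at the transition state of the methylthio member, and the two forming bonds have made 19% of their change in bond order on average at the transition state of the difluoromethyl member. Alongside them, the two forming bonds have made 21% of their change in bond order on average at the transition state of the oxazol-2-yl member, and the two forming bonds have made 19% of their change in bond order on average at the transition state of the trifluoromethyl member.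

You can also measure one of those bonds directly. For C6-C7 the optimised structures have a C6-C7 distance of 2.37 Å at the transition state of the methylthio member and a C6-C7 distance of 2.41 Å at the transition state of the difluoromethyl member. Next to these stand a C6-C7 distance of 2.40 Å at the transition state of the oxazol-2-yl member and a C6-C7 distance of 2.41 Å at the transition state of the trifluoromethyl member.

How evenly do the two new bonds change? In rising order of the synchronicity at the transition state: the oxazol-2-yl member, 0.78; the trifluoromethyl member, 0.84, and the methylthio member, 0.87, and the difluoromethyl member, 0.89, about the same. At the transition state of the difluoromethyl member, S5-C9 and C6-C7 are about equally far along.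

Now the charges on the two alkyne carbons at the transition state. At C9 the calculation has a charge of -0.23 e on C9 at the transition state of the methylthio member and a charge of -0.17 e on C9 at the transition state of the difluoromethyl member. Beside them come a charge of -0.17 e on C9 at the transition state of the oxazol-2-yl member and a charge of -0.15 e on C9 at the transition state of the trifluoromethyl member. And C7, the carbon that bears the varied group? In rising order of the charge on C7 at the transition state: the methylthio member, -0.25 e; the trifluoromethyl member, -0.16 e; the difluoromethyl member, -0.13 e; the oxazol-2-yl member, -0.10 e.

Does the charge on C7 go along with the barrier?

Among the four members, in three of the four pairs that differ in both, the lower barrier in electronic energy above the separated molecules at ωB97M-V/def2-TZVP//B3LYP-D3(BJ)/def2-SVP in the gas phase goes with the less negative charge on C7 at the transition state, in the other one with the more negative.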